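What do these two molecules carry at their reacting atoms, and which bonds are new in the product?

Start with the groups on the reacting atoms, reading the reaction as drawn: `FC(F)(F)[C:8]#[N+:1][S-:9].C[C:7](c1c(F)c(F)c(F)c(F)c1F)=[O:6]>>C[C@:7]1(c2c(F)c(F)c(F)c(F)c2F)[C:8](C(F)(F)F)=[N:1][S:9][O:6]1`.

The step drawn here, read from left to right, is a 1,3-dipolar cycloaddition of a nitrile sulfide to a carbonyl group.

This way round is one of two ways in which these two partners could add; calculation alone does not settle which way such partners take in an experiment.

One partner, `FC(F)(F)[C:8]#[N+:1][S-:9]`, is the nitrile sulfide. Its C8 bears a trifluoromethyl group, whose carbon carries three fluorines, and a triple bond to N1. N1 has a formal positive charge and is bonded to S9, which has a formal negative charge. The other partner, `C[C:7](c1c(F)c(F)c(F)c(F)c1F)=[O:6]`, is a ketone with no formal charges. Its C7 bears a methyl group, a pentafluorophenyl ring and a double bond to O6. The ring carbon next to C7 has two ring neighbours, and each of those carries a fluorine.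

The product, `C[C@:7]1(c2c(F)c(F)c(F)c(F)c2F)[C:8](C(F)(F)F)=[N:1][S:9][O:6]1`, is a single neutral molecule that holds a five-membered ring. Two bonds are new on this side: C8-C7 forms between the two carbons, one from each partner, and S9-O6 forms between the sulfur of one partner and the oxygen of the other. No bond breaks as drawn. C8-N1 drops from a triple to a double bond, and C7-O6 drops to a single bond. The formal charges on N1 and S9 are gone, and S9 now has single bonds to N1 and O6. C7 now has four different neighbours, the methyl carbon, the pentafluorophenyl ring, O6 and C8, and it is drawn as a stereocentre.

All energies are electronic energies in the gas phase; reaction energies are differences between the separate, relaxed molecules of the two sides; one set of geometries, optimised at B3LYP-D3(BJ)/def2-SVP, serves both levels.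

For this step the calculation gives a reaction energy of -20.7 kcal/mol at B3LYP-D3(BJ)/def2-SVP and of -32.6 kcal/mol at ωB97M-V/def2-TZVP: the reaction energy shifts by -11.9 kcal/mol.

Among the 67 steps counted for this class, the shift has its median at -8.3 kcal/mol; -10.0 kcal/mol to -6.8 kcal/mol holds eight of ten; this step is not among those counted; it lies under that span.

As to a further step of the class, its reaction energy at B3LYP-D3(BJ)/def2-SVP less 8.3 kcal/mol stands for the one at ωB97M-V/def2-TZVP, allowing 1.7 kcal/mol (how far that span reaches from its median); such a margin covers the move from one level to the other and says nothing of the error left at the second.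

Applied to this step, the rule turns -20.7 kcal/mol into -29.0 kcal/mol (less 8.3 kcal/mol); the calculation at ωB97M-V/def2-TZVP has -32.6 kcal/mol, a gap of 3.6 kcal/mol, outside the margin; if the 8.3 kcal/mol is left out, the gap comes to 11.9 kcal/mol.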